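Which bonds are made and broken in `[BH3-:6][NH3+:9].CC(C)[N:5]=[C:4](C)C>>[BH2:6][NH2:9].CC(C)[NH:5][CH:4](C)C`, and what stands on each side of the arrow?

The step drawn here, read from left to right, is a transfer of two hydrogens from an amine borane to an imine.

H9-N5 and H6-C4 are the two bonds to make; H9-N9 and B6-H6 are the two to break. On the left, the amine borane has B6 joined to N9 by a single bond, with a formal minus charge on B6 and a formal plus charge on N9. B6 carries three hydrogens, H6 among them, and N9 carries three, H9 among them. The imine beside it has a double bond between C4 and N5; C4 bears two methyl groups and N5 bears an isopropyl group. On the right, the former H9 sits on N5 and the former H6 sits on C4. C4-N5 drops to a single bond. One product has B6 joined to N9, with two hydrogens on each atom and both formal charges gone. The other is an amine with two isopropyl groups on N5, C4 being the central carbon of one of them.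

The two levels differ in how the energy is computed, not in the structures: the geometries are those of B3LYP-D3(BJ)/def2-SVP; reaction energies are differences between the separate, relaxed molecules of the two sides; the comparison is of electronic energies in the gas phase. This step's reaction energy is -25.7 kcal/mol at B3LYP-D3(BJ)/def2-SVP and -24.9 kcal/mol at B3LYP-D3(BJ)/def2-TZVP: a shift of +0.8 kcal/mol. For this class (127 counted steps), the median shift is +1.1 kcal/mol and eight of ten fall between +0.5 kcal/mol and +1.8 kcal/mol; among those counted, this step lies inside that span. For a further step of this class, the class's rule gives that step's reaction energy at B3LYP-D3(BJ)/def2-TZVP as the one at B3LYP-D3(BJ)/def2-SVP plus 1.1 kcal/mol, usually to within 0.7 kcal/mol (how far that span reaches from its median); the margin is on the shift between the two levels alone, not on how accurate either level is. This step by the rule: -25.7 kcal/mol plus 1.1 kcal/mol comes to -24.6 kcal/mol; at B3LYP-D3(BJ)/def2-TZVP the calculation gives -24.9 kcal/mol, a gap of 0.3 kcal/mol, inside the margin.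

How often such an estimate holds was counted on some computed cases of the class; for further cases it may hold less often.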